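Two bonds to track in `CC(C)(C)[C@@H:2]([C:5](C)=[O:8])[SiH3:9]>>CC(C)(C)/[CH:2]=[C:5](\C)[O:8][SiH3:9]`: Si9-O8 forms and Si9-C2 breaks. C2 carries the tert-butyl group, a hydrogen and the silyl group, and it is joined to C5, the carbonyl carbon with its methyl group. On the right-hand side, silicon is bonded to O8, C2-C5 rises to a double bond, C5-O8 drops to a single bond, and the tert-butyl group is still on C2.

The step drawn here, read from left to right, is a 1,3-shift of a silyl group from carbon to oxygen.

Open points for me: how high is the saddle point of this step, and does that height stay put when I change the kind of energy I quote? And where does the path end relative to the reactant? It is one saddle point with several correct numbers, so I want them in order.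

Barriers are counted from the reactant at its lowest located minimum; unless something else is named they are given in electronic energy, in the gas phase, at ωB97M-V/def2-TZVP//B3LYP-D3(BJ)/def2-SVP. Start with the bare electronic energy: the calculation gives a barrier in electronic energy above the reactant at its lowest located minimum at ωB97M-V/def2-TZVP//B3LYP-D3(BJ)/def2-SVP in the gas phase that comes to 25.3 kcal/mol. Zero-point energy comes next, with a barrier in electronic energy with zero-point energy above the reactant at its lowest located minimum at ωB97M-V/def2-TZVP//B3LYP-D3(BJ)/def2-SVP in the gas phase that comes to 24.7 kcal/mol. Enthalpy is the next kind on my list, with a barrier in enthalpy above the reactant at its lowest located minimum at ωB97M-V/def2-TZVP//B3LYP-D3(BJ)/def2-SVP in the gas phase that comes to 24.2 kcal/mol. Note for later: going from electronic energy to enthalpy at B3LYP-D3(BJ)/def2-SVP in the gas phase lowers the barrier, counted from the reactant at its lowest located minimum, by 1.1 kcal/mol.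

Now free energy, where the harmonic treatment brings a barrier in free energy (harmonic, 1 atm) above the reactant at its lowest located minimum at ωB97M-V/def2-TZVP//B3LYP-D3(BJ)/def2-SVP in the gas phase that comes to 25.4 kcal/mol. Swapping the treatment of the low modes, I get a barrier in free energy (low modes after Grimme, 1 atm) above the reactant at its lowest located minimum at ωB97M-V/def2-TZVP//B3LYP-D3(BJ)/def2-SVP in the gas phase that comes to 25.1 kcal/mol.

The standard state of a free energy for dissolved species is the fixed reference concentration of each solute at which that free energy is quoted. Quoted that way, the harmonic treatment has a barrier in free energy (harmonic, 1 M) above the reactant at its lowest located minimum at ωB97M-V/def2-TZVP//B3LYP-D3(BJ)/def2-SVP in the gas phase that comes to 25.4 kcal/mol. With the low modes after Grimme, the calculation arrives at a barrier in free energy (low modes after Grimme, 1 M) above the reactant at its lowest located minimum at ωB97M-V/def2-TZVP//B3LYP-D3(BJ)/def2-SVP in the gas phase that comes to 25.1 kcal/mol.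

Where does the step lead? The path has a reaction energy of -7.0 kcal/mol in electronic energy between the minima at the two ends of the path at ωB97M-V/def2-TZVP//B3LYP-D3(BJ)/def2-SVP in the gas phase. The step shows a reaction energy of -4.5 kcal/mol in electronic energy between the minima at the two ends of the path at B3LYP-D3(BJ)/def2-SVP in the gas phase.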